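`CC(C)C/[CH:5]=[CH:3]/[CH2:7][SiH:2](C)C>>CC(C)C[C@H:5]([CH:3]=[CH2:7])[SiH:2](C)C`

`C[SiH:2](C)[CH2:7]/[CH:3]=[CH:5]/c1cc(F)cc(F)c1>>C[SiH:2](C)[C@H:5](c1cc(F)cc(F)c1)[CH:3]=[CH2:7]`

One class holds both reactions shown: taken from left to right as drawn, either one is a 1,3-silyl shift of an allylsilane.

Both members share one silicon unit and one three-carbon chain: Si2 carries a hydrogen and two methyl groups, and the chain runs C7, C3, C5. On the left-hand side of each reaction stands an allylsilane, with Si2 bonded to the methylene carbon C7 and a double bond between C3 and C5. On the right-hand side stands its isomer, with Si2 bonded to C5 and a terminal vinyl unit made of C3 and C7. The right-hand side has the new Si2-C5 bond, and the Si2-C7 bond is lost. C3-C7 rises to a double bond, and C3-C5 drops to a single bond. On the right-hand side C5 bears four different substituents. The one changed group is the substituent on C5: an isobutyl group, bonded through its methylene carbon, in the isobutyl member, and a 3,5-difluorophenyl group, bonded through a ring carbon, in the 3,5-difluorophenyl member. On each side of both reactions this group stands directly on C5, an atom whose bonds change. In the 3,5-difluorophenyl member the two fluorine atoms stand further off, each on a ring carbon separated from the attachment carbon by one ring carbon.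

The structures of reactants and products were optimised once, at B3LYP-D3(BJ)/def2-SVP, and both levels use them; reaction energies are ranked with their signs, the more negative being the lower, and not ranked at 1.0 kcal/mol or less apart; right-hand side less left-hand side, taken between the reactant and the product, each at its lowest located minimum: that is either member's reaction energy; gas phase and electronic energy are common to the four reaction energies. At B3LYP/def2-SVP the isobutyl member shows a reaction energy of 5.4 kcal/mol, the 3,5-difluorophenyl member one of 8.1 kcal/mol; the two differ by 2.7 kcal/mol, with the isobutyl member the lower. At B3LYP-D3(BJ)/def2-SVP the reaction energy of the isobutyl member is 3.2 kcal/mol and that of the 3,5-difluorophenyl member 5.3 kcal/mol: the isobutyl member is lower in reaction energy by 2.1 kcal/mol. The 3,5-difluorophenyl member's reaction energy less the isobutyl member's equals the energy of an exchange on paper, in which the 3,5-difluorophenyl member's reaction runs forwards and the isobutyl member's backwards. As the level changes, the isobutyl member's reaction energy shifts by -2.2 kcal/mol, the 3,5-difluorophenyl member's by -2.8 kcal/mol: the difference goes from +2.7 kcal/mol to +2.1 kcal/mol, a change of 0.6 kcal/mol. The count for this class covers 245 pairs built from 186 reactions: one reaction energy shifts by 2.2 kcal/mol and a pair's difference by 0.6 kcal/mol (median sizes); in eight pairs out of ten the difference changes by 1.2 kcal/mol at most; of 117 pairs with a lower member at B3LYP/def2-SVP, that member is still the lower at B3LYP-D3(BJ)/def2-SVP in 106, the other one in 1, and the call is too close in 10; that count includes this pair. Looking ahead to the next pair of this class, estimate the difference at B3LYP-D3(BJ)/def2-SVP by the one at B3LYP/def2-SVP; eight times out of ten the two lie within 1.2 kcal/mol; of the 117 ranked pairs the ranking survives in 106; single reaction energies are shifted at least twice as much, 2.2 kcal/mol against 0.6 kcal/mol in the median; what is measured is the change of level, not the error of either level. For this pair the rule is off by 0.6 kcal/mol, a miss within the 1.2 kcal/mol that covers eight pairs in ten; the ranking is the same both times: the isobutyl member lies lower at B3LYP/def2-SVP and at B3LYP-D3(BJ)/def2-SVP.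

How often such an estimate holds was counted on some computed cases of the class; for further cases it may hold less often.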